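`COC(=O)c1ccc([C:1]#[N+:8][CH-:3][C:4](C)=[CH2:2])cc1>>COC(=O)c1ccc([C:1]2=[N:8][CH:3]=[C:4](C)[CH2:2]2)cc1`

`CC[C:1]#[N+:8][CH-:3][C:4](C)=[CH2:2]>>CC[C:1]1=[N:8][CH:3]=[C:4](C)[CH2:2]1`

The two reactions drawn here belong to one class: read from left to right, each is a 1,5-electrocyclisation of a C-vinyl nitrile ylide.

The group on C1 is the one thing that differs: a benzene ring carrying a methyl ester in the 4-(methoxycarbonyl)phenyl member, a plain two-carbon chain in the ethyl member. The rest of the two drawings is identical. Each reactant is an open chain, neutral overall, with formal charges side by side: plus on N8, minus on C3. C1 is triple-bonded to N8, N8 is bonded to C3, C3 to C4, and C4 carries a methyl group and a double bond to the terminal methylene carbon C2. C1 and C2 stand at opposite ends of this chain, so a bond between them closes a ring. In both reactions C1-C2 forms, and no bond is drawn as breaking. The drawn multiple bonds shift along the chain: C4-C2 drops to a single bond, C3-C4 rises to a double bond, and C1-N8 is drawn triple on the left and double on the right. The changed group sits directly on C1, an atom that gains a bond. In the 4-(methoxycarbonyl)phenyl member the ester itself stands further off, at the para position of the benzene ring, across from the carbon bonded to C1. Each product is neutral, with no formal charges, and carries a five-membered ring. Its ring atoms are C1, N8, C3, C4 and C2.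

The numbers compared are electronic energies in the gas phase; the energies at both levels rest on the geometries optimised at B3LYP-D3(BJ)/def2-SVP; no lower barrier is named where the two lie within 1.0 kcal/mol; both members' barriers are counted from the reactant at its lowest located minimum. At B3LYP/def2-SVP one finds a barrier of 13.8 kcal/mol for the 4-(methoxycarbonyl)phenyl member and of 15.0 kcal/mol for the ethyl member; the gap is 1.2 kcal/mol, and the lower barrier is the 4-(methoxycarbonyl)phenyl member's. The barriers at B3LYP-D3(BJ)/def2-SVP are 12.6 kcal/mol for the 4-(methoxycarbonyl)phenyl member and 13.3 kcal/mol for the ethyl member; the gap, 0.7 kcal/mol, is too close to call. Set against B3LYP/def2-SVP, B3LYP-D3(BJ)/def2-SVP moves the 4-(methoxycarbonyl)phenyl member's barrier by -1.2 kcal/mol and the ethyl member's by -1.7 kcal/mol; taken as the ethyl member's barrier less the 4-(methoxycarbonyl)phenyl member's, the gap is +1.2 kcal/mol at B3LYP/def2-SVP and +0.7 kcal/mol at B3LYP-D3(BJ)/def2-SVP, a move of 0.5 kcal/mol. Across 112 counted pairs of 98 reactions in this class, the same change of level moves a barrier by 1.1 kcal/mol in the median and a pair's gap by 0.4 kcal/mol, sizes without sign; eight of ten gaps move by 0.8 kcal/mol or less; counted over the 61 pairs whose gap is called at B3LYP/def2-SVP: the same order at B3LYP-D3(BJ)/def2-SVP in 47, the other order in none, too close to call in 14; this pair is among those counted. When a further pair of the class is taken up, the gap at B3LYP-D3(BJ)/def2-SVP is usually found within 0.8 kcal/mol of the gap at B3LYP/def2-SVP; against a gap's 0.4 kcal/mol, a barrier's own median move is 1.1 kcal/mol: twice as much or more; how true either level is lies outside these numbers. With 0.5 kcal/mol, the move of this pair's gap lies within the 0.8 kcal/mol that eight of ten keep; the pair's order, called at B3LYP/def2-SVP, comes too close to call at B3LYP-D3(BJ)/def2-SVP.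

How often such an estimate holds was counted on some computed cases of the class; for further cases it may hold less often.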